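`C[N+:7]([B-:5](F)(F)[CH2:2][C:9](c1cccc(C#N)c1)=[CH2:3])=[CH2:1]`

One group is exchanged between the two reactions: C9 carries a 3-cyanophenyl group in one member and a propyl group in the other. The 3-cyanophenyl group is a benzene ring bearing a cyano group, and the propyl group is an open chain of three carbons. The 3-cyanophenyl member is drawn as `C[N+:7]([B-:5](F)(F)[CH2:2][C:9](c1cccc(C#N)c1)=[CH2:3])=[CH2:1]>>C[N:7]([B:5](F)F)[CH2:1][CH2:3][C:9](c1cccc(C#N)c1)=[CH2:2]`, and the propyl member as `CCC[C:9](=[CH2:3])[CH2:2][B-:5](F)(F)[N+:7](C)=[CH2:1]>>CCC[C:9]([CH2:3][CH2:1][N:7](C)[B:5](F)F)=[CH2:2]`. Everything else is shared. In each reactant, N7 carries a formal positive charge and is double-bonded to C1, B5 carries a formal negative charge and two fluorine atoms, and C2 links B5 to C9, which is double-bonded to C3.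

In the drawing, C3-C1 forms and C2-B5 breaks. In the same step, C3-C9 drops to a single bond, C9-C2 rises to a double bond and N7-C1 drops to a single bond. The varied group stands on C9, an atom that neither gains nor loses a neighbour. C9 lies next to C3, which gains a bond, and next to C2, which loses one. The exchange therefore happens one atom away from both bonds that are redrawn.

What does it do to the barrier? How far has each bond come at the saddle point in the two members? Where does each step end?

For the energies, the level is ωB97M-V/def2-TZVP//B3LYP-D3(BJ)/def2-SVP in the gas phase, the energies are given in electronic energy and a barrier is counted from the reactant at its lowest located minimum, unless something else is named. In this pair, going from the 3-cyanophenyl member to the propyl member lowers the barrier in electronic energy above the reactant at its lowest located minimum at ωB97M-V/def2-TZVP//B3LYP-D3(BJ)/def2-SVP in the gas phase by 2.4 kcal/mol, from 18.0 kcal/mol to 15.6 kcal/mol.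

At the transition state of the 3-cyanophenyl member, the reacting atoms C1, C3, C9, C2, B5 and N7 form a ring of six atoms in a boat, lying roughly as in the boat form of cyclohexane. The transition state of the propyl member has a ring of six atoms in a boat as well.

The bond to ask about now is C3-C1, which closes at the neighbour of C9. The other is C2-B5, which is lost at the second neighbour of C9. What share of its change has each bond made in each member, and what charges sit on C3, C2, B5 and C1? Charges are IAO charges and bond orders are Wiberg bond orders in the IAO basis, at B3LYP-D3(BJ)/def2-SVP. At the saddle point, the two members are about the same in the share of its change in bond order that C3-C1 has made, the share of its change in bond order that C2-B5 has made, the charge on C3, the charge on C2, the charge on B5 and the charge on C1, all at the transition state.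

The end of the step comes next, and here the reaction energy in electronic energy between the reactant and the product, each at its lowest located minimum at ωB97M-V/def2-TZVP//B3LYP-D3(BJ)/def2-SVP in the gas phase for the 3-cyanophenyl member, -23.8 kcal/mol, and that for the propyl member, -24.7 kcal/mol, are about the same.

Last comes the geometry's own level, and there the barrier in electronic energy above the reactant at its lowest located minimum at B3LYP-D3(BJ)/def2-SVP in the gas phase for the propyl member, 11.8 kcal/mol, is lower than that for the 3-cyanophenyl member, 13.6 kcal/mol.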